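The forecaster pictured a cycloaddition on seeing the two structures: a four-carbon diene should add across the fluorinated double bond of a quinone, with both new bonds forming at once. Before that picture can be tested, what do the structures themselves say? Partner A is `[CH2:6]=[CH:1]/[CH:9]=[CH:2]\Cl`, which bears C1, C2, C6 and C9, and partner B is `O=C1C=CC(=O)[C:7](F)=[CH:5]1`, which bears C5 and C7. Chlorine stands on C2 at one end of the four-carbon chain, and C6 at the other end is a bare methylene. In partner B, C5 carries a hydrogen and C7 carries the fluorine, both in a six-membered ring with two carbonyl groups. Comparing the drawn molecules, C6-C7 forms and C2-C5 forms. C1-C9 rises to a double bond, and C6-C1, C9-C2 and C7-C5 each drop to a single bond. The drawn product holds a new six-membered ring of C1, C2, C5, C6, C7 and C9, in which C2 keeps its chlorine and C7 keeps its fluorine.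

The forecaster reasoned that the chlorine on C2 would be a burden and that the cost of reaching the transition state should go up. It reasoned that the fluorine on C7 would add further resistance to the approach. The forecaster argued that the unsubstituted end C6 should approach first. It expected the fluorine on C7 to temper that lead, so that C6-C7 would end up moderately short. It expected C2-C5 to be clearly longer, given the chlorine on C2. The forecaster concluded that the transition state should be central.

Each of those claims needs its own number, and the energy comes first. What has to be known is how much the two partners pay to reach the saddle point and how much they get back. What follows is enthalpy at ωB97M-V/def2-TZVP on geometries from B3LYP-D3(BJ)/def2-SVP in the gas phase wherever nothing else is named, with each barrier counted from the separated molecules. In the calculation, the 26.0 kcal/mol of electronic energy to distort partner A, the 13.7 kcal/mol of electronic energy to distort partner B and the electronic interaction energy of -22.2 kcal/mol between them add up to the barrier of 17.5 kcal/mol in electronic energy above the separated molecules at B3LYP-D3(BJ)/def2-SVP in the gas phase. Which partner carries the heavier cost? The electronic distortion energy of partner B at B3LYP-D3(BJ)/def2-SVP in the gas phase, 13.7 kcal/mol, is smaller than that of partner A, 26.0 kcal/mol. The enthalpy still has to be judged. Computed in enthalpy, the reaction faces a barrier of 24.9 kcal/mol in enthalpy above the separated molecules at ωB97M-V/def2-TZVP//B3LYP-D3(BJ)/def2-SVP in the gas phase. The blind forecast of 19.5 kcal/mol for the barrier in enthalpy above the separated molecules at ωB97M-V/def2-TZVP//B3LYP-D3(BJ)/def2-SVP in the gas phase was 5.4 kcal/mol too low. What lies at the other end of the path? The step has a -41.0 kcal/mol reaction energy in enthalpy between the separate, relaxed molecules of the two sides at ωB97M-V/def2-TZVP//B3LYP-D3(BJ)/def2-SVP in the gas phase.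

After the energies comes geometry. What separates the reacting carbons at the saddle point? The optimised structure has C6-C7 measuring 2.20 Å at the transition state. The forecast of 2.17 Å for C6-C7 was 0.03 Å too short, which counts as a hit. For the other new bond, the same structure has C2-C5 measuring 2.29 Å. The forecast of 2.38 Å for C2-C5 was 0.09 Å too long, which counts as a hit. For scale, the calculation places C6-C7 measuring 1.52 Å at the product end of the path and C2-C5 measuring 1.53 Å.

Distances alone leave a question open: how much bonding do they stand for? A second measure is needed here. Charges are IAO charges and bond orders are Wiberg bond orders in the IAO basis, at B3LYP-D3(BJ)/def2-SVP. Has charge passed between the two molecules by the saddle point? Partner A has given up 0.14 e of charge at the transition state, and partner B has taken up 0.14 e of charge at the transition state. Turning to the new bonds, the optimised structure carries a C6-C7 bond order of 0.36 at the transition state and a C2-C5 bond order of 0.34. And the bonds that must change order? The chain of partner A shows a C6-C1 bond order of 1.45, a C9-C2 bond order of 1.45 and a C1-C9 bond order of 1.41. In partner B, the computed structure has a C7-C5 bond order of 1.36. Where do those orders place the structure on the way to the product? C6-C7 and C2-C5 are about equally far along at the transition state, and on average the two forming bonds stand at 35% of their change in bond order at the transition state. The blind forecast that the transition state would be central does not hold: this is an early transition state.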